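`CC(C)C[S@@:4](=O)[O:2][CH2:5][C:7](Cl)=[CH2:1]`

Take one sulfinate ester and swap one group: the substituent on S4 is isobutyl in one member and pentafluorophenyl in the other, and everything else in the two molecules is identical. With its reacting atoms numbered, the isobutyl reaction is drawn as `CC(C)C[S@@:4](=O)[O:2][CH2:5][C:7](Cl)=[CH2:1]>>CC(C)C[S:4](=O)([CH2:1][C:7](Cl)=[CH2:5])=[O:2]`, and the pentafluorophenyl reaction as `O=[S@:4](c1c(F)c(F)c(F)c(F)c1F)[O:2][CH2:5][C:7](Cl)=[CH2:1]>>O=[S:4](c1c(F)c(F)c(F)c(F)c1F)([CH2:1][C:7](Cl)=[CH2:5])=[O:2]`.

Read the left side of either drawing as a bench chemist reads a starting material. S4 carries O2, O2 is joined to the methylene carbon C5, and C5 sits on C7, which bears the chlorine and a double bond out to the methylene end C1. On the right side, C1 is attached to S4 and the double bond lies between C7 and C5. C1-S4 forms and C5-O2 breaks in the same step. In the drawing, C1-C7 drops to a single bond, C7-C5 rises to a double bond and O2-S4 rises to a double bond. At the transition state the reacting atoms S4, O2, C5, C7 and C1 form a ring of five atoms.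

The varied group stands directly on S4, an atom that gains a bond. It is attached to none of the three carbons that reshuffle their bonds.

That leaves some plain questions. What does the swap do to the barrier? How far has the new bond at S4 come in each member, and how does it compare with the breaking bond one atom beyond O2? What charge sits on S4, and where does each step end?

The setting, unless another is named: electronic energy, ωB97M-V/def2-TZVP//B3LYP-D3(BJ)/def2-SVP, the gas phase, with a barrier measured from the reactant at its lowest located minimum. For the barrier, going from the isobutyl member to the pentafluorophenyl member raises the barrier in electronic energy above the reactant at its lowest located minimum at ωB97M-V/def2-TZVP//B3LYP-D3(BJ)/def2-SVP in the gas phase by 1.3 kcal/mol, from 38.1 kcal/mol to 39.4 kcal/mol.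

Now to each transition state. By bond order is meant the Wiberg bond order in the IAO basis, by charge the IAO charge, at B3LYP-D3(BJ)/def2-SVP. The group sits on S4. The bond to ask about next is C1-S4, with C5-O2 beside it. Which of the two has come further in each member? At the transition state of the isobutyl member, C5-O2 is further along than C1-S4. Turning to the fluorinated ring, C5-O2 is further along than C1-S4 at the transition state of the pentafluorophenyl member. Along the whole path, the transition state is central in both members. Set side by side, the two members are about the same in the share of its change in bond order that C1-S4 has made, the share of its change in bond order that C5-O2 has made, the charge on C1, the charge on C5 and the charge on O2, all at the transition state.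

That leaves the atom carrying the group. The charge on S4 at the transition state of the isobutyl member, 1.42 e, is more negative than that at the transition state of the pentafluorophenyl member, 1.47 e.

Each product has S4 bonded to two oxygens, to C1 and to the varied group. For where the step ends, the reaction energy in electronic energy between the reactant and the product, each at its lowest located minimum at ωB97M-V/def2-TZVP//B3LYP-D3(BJ)/def2-SVP in the gas phase for the isobutyl member, -10.2 kcal/mol, is lower than that for the pentafluorophenyl member, -7.1 kcal/mol.

The geometry calculation carries its own pair of barriers, and the barrier in electronic energy above the reactant at its lowest located minimum at B3LYP-D3(BJ)/def2-SVP in the gas phase for the isobutyl member, 37.4 kcal/mol, is lower than that for the pentafluorophenyl member, 40.6 kcal/mol.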